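`Br[C:8]#[N+:6][O-:9].C[C:5](C)=[S:2]>>C[C:5]1(C)[O:9][N:6]=[C:8](Br)[S:2]1`

`Cl[C:8]#[N+:6][O-:9].C[C:5](C)=[S:2]>>C[C:5]1(C)[O:9][N:6]=[C:8](Cl)[S:2]1`

As drawn, from left to right, either reaction is a 1,3-dipolar cycloaddition of a nitrile oxide to a thiocarbonyl group.

The single change between the two structures is the halogen on C8: bromine in the bromo member, chlorine in the chloro member. That halogen stands directly on a reacting atom, and it remains on C8 in the product. Each member joins two molecules. One is a halogenated nitrile oxide, a chain of halogen, C8, N6 and O9, with C8-N6 drawn as a triple bond, a formal positive charge on N6 and a formal negative charge on O9. The other is thioacetone, in which C5 carries two methyl groups and a double bond to S2. Two bonds form, C8-S2 and O9-C5, and none breaks outright. S2-C5 drops to a single bond, and C8-N6 is drawn double in the product. Each product is a five-membered ring of C5, O9, N6, C8 and S2.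

For either member a barrier is the height above the separated molecules; the energies at both levels rest on the geometries optimised at B3LYP-D3(BJ)/def2-SVP; a gap is called only where it is larger than 1.0 kcal/mol; all barriers here are electronic energies in the gas phase. The barriers at M06-2X/def2-TZVP are 5.6 kcal/mol for the bromo member and 4.4 kcal/mol for the chloro member: the chloro member has the lower one, by 1.2 kcal/mol. At ωB97M-V/def2-TZVP, the bromo member has a barrier of 3.1 kcal/mol and the chloro member one of 2.0 kcal/mol, a gap of 1.1 kcal/mol with the chloro member as the lower. Set against M06-2X/def2-TZVP, ωB97M-V/def2-TZVP moves the bromo member's barrier by -2.5 kcal/mol and the chloro member's by -2.4 kcal/mol: the gap (the chloro member's barrier less the bromo member's) goes from -1.2 kcal/mol to -1.1 kcal/mol and so moves by 0.1 kcal/mol. For the 50 pairs counted in this class, which 46 reactions make up, a single barrier moves by a median of 2.2 kcal/mol, the gap of a pair by a median of 0.3 kcal/mol, signs left aside; eight of ten gaps keep within 0.7 kcal/mol; where the gap is called at M06-2X/def2-TZVP, in 31 pairs, the order holds at ωB97M-V/def2-TZVP in 31, turns in none and is too close to call in none; this pair is among those counted. If a further pair of this class is in question, carry the gap over from M06-2X/def2-TZVP to ωB97M-V/def2-TZVP unchanged and allow 0.7 kcal/mol, which covers eight cases of ten; a barrier by itself moves by 2.2 kcal/mol in the median, at least twice as far as a gap (0.3 kcal/mol); the 0.7 kcal/mol comes from the spread of the gaps' moves and holds nothing of the error of either level. Worked on this pair: a move of 0.1 kcal/mol, within the 0.7 kcal/mol that eight of ten keep; the chloro member has the lower barrier at M06-2X/def2-TZVP and at ωB97M-V/def2-TZVP alike: the order holds.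

How often such an estimate holds was counted on some computed cases of the class; for further cases it may hold less often.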